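Start with the groups at the reacting atoms of `C[C:7]1(C)[S:4][CH:2]=[CH:3][CH:8]=[C:5]1c1cccc(C#N)c1>>C[C:7](C)=[C:5](c1cccc(C#N)c1)/[CH:8]=[CH:3]\[CH:2]=[S:4]`: C7 carries two methyl groups, and its neighbour C5 carries a phenyl ring with a cyano group in the meta position. As drawn, from left to right, this step is a six-electron ring opening of a 2H-thiopyran, in which the bond from sulfur to the saturated ring carbon breaks, to an open-chain thiocarbonyl compound with a cis middle double bond.

What is the left-hand molecule? It is a six-membered ring of one sulfur and five carbons, with two double bonds in it. You can read the ring off atom by atom. The sulfur, S4, is bonded to C2 and to C7. C2 and C3 share a double bond, and so do C8 and C5, while C3 and C8 are joined by a single bond. C5 is bonded to C7. C2, C3 and C8 each carry one hydrogen, and C7 carries none.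

And the right-hand molecule? It is an open chain. C7, with its two methyl groups, stands at one end, and S4, bonded to C2 alone, stands at the other. C5 is the branching point of the chain: it bears the phenyl ring, and it is bonded to C7 and to C8.

Which bonds are gone, and which are new? S4-C7 breaks, and that is the one bond lost. No two atoms that were apart on the left are bonded on the right. The other changes are changes of order along the chain: C7-C5 rises to a double bond, C5-C8 drops to a single bond, C8-C3 rises to a double bond, C3-C2 drops to a single bond, and S4-C2 rises to a double bond.

Both levels are run on one set of geometries, from B3LYP-D3(BJ)/def2-SVP; the comparison is of electronic energies in the gas phase; a reaction energy is the difference between the reactant and the product, each at its lowest located minimum. From B3LYP-D3(BJ)/def2-SVP to ωB97M-V/def2-TZVP this step's reaction energy goes from 15.9 kcal/mol to 19.4 kcal/mol; that is a shift of +3.5 kcal/mol. Within the class, over 290 counted steps, the median shift is +5.6 kcal/mol, with eight of ten between +3.8 kcal/mol and +7.0 kcal/mol; this step, one of those counted, lies under that span. With a further step of this class in hand, add 5.6 kcal/mol to the value at B3LYP-D3(BJ)/def2-SVP, and the result estimates that step's reaction energy at ωB97M-V/def2-TZVP; 1.8 kcal/mol is the margin, as far as that span reaches from the median; what the margin covers is the shift's spread among the counted steps, not the error of either level. Applied to this step, the rule turns 15.9 kcal/mol into 21.5 kcal/mol (plus 5.6 kcal/mol); at ωB97M-V/def2-TZVP the calculation gives 19.4 kcal/mol; the two values lie 2.1 kcal/mol apart, outside the margin.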